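Which bonds change in `C[C:4]1=[C:6](OC(F)(F)F)[CH2:8][N:2]=[N:3][CH2:1]1>>C[C:4]([C:6](OC(F)(F)F)=[CH2:8])=[CH2:1].[N:2]#[N:3]`, and how high is the barrier of this step in two kinds of calculation? As drawn, the ring of `C[C:4]1=[C:6](OC(F)(F)F)[CH2:8][N:2]=[N:3][CH2:1]1` carries a methyl group on C4 and a trifluoromethoxy group, bound through its oxygen, on C6, while C1 and C8 are methylene carbons with two hydrogens each and no other substituent. C1 stands next to C4 and C8 next to C6, so each methylene carbon has one substituted ring carbon as a neighbour and one ring nitrogen: C1 is bonded to N3, and C8 to N2. Six atoms make up the ring, and it holds two double bonds, one between C4 and C6 and one between N2 and N3. The step drawn here, read from left to right, is a retro-Diels-Alder loss of dinitrogen from a 3,6-dihydropyridazine to a diene. Two bonds break, C8-N2 and C1-N3, and the ring opens at both methylene carbons. N3-N2 rises to a triple bond, and N2 and N3 depart as `N#N`, with no substituent on either. C8-C6 rises to a double bond, C4-C1 rises to a double bond, and C6-C4 drops to a single bond. What is new in the diene `[CH2:1]=[C:4](C)[C:6](=[CH2:8])OC(F)(F)F` is its pair of methylene ends, C8 on C6 and C1 on C4, with the trifluoromethoxy group and the methyl group on the two inner carbons. The methyl group, the trifluoromethoxy group and the hydrogens of C1 and C8 stay as drawn. Both barriers are electronic energies in the gas phase, counted from the reactant at its lowest located minimum, on geometries from B3LYP-D3(BJ)/def2-SVP. 12.7 kcal/mol at M06-2X/def2-TZVP, 13.5 kcal/mol at ωB97M-V/def2-TZVP: this step's barrier moves by +0.8 kcal/mol between the two. Its class, 326 steps computed alike, has a median of +1.1 kcal/mol for that change, with eight of ten from +0.9 kcal/mol to +1.5 kcal/mol: this step lies under the lower end of that span. The barrier at M06-2X/def2-TZVP with the class's median added came within 0.4 kcal/mol of the barrier at ωB97M-V/def2-TZVP in eight of ten or more of these steps: allow for as much on a next step of the class. On this step itself 12.7 kcal/mol with the median added gives 13.8 kcal/mol, 0.3 kcal/mol from the 13.5 kcal/mol at ωB97M-V/def2-TZVP: within that allowance.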